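The reacting atoms of `C[N:5](N)[CH2:8]C` are the nitrogen N5, which carries a methyl group and an amino group, and the methylene carbon C8 next to it, which carries a methyl group; those of `N/[CH:2]=[CH:6]\N` are the two alkene carbons C2 and C6, each with one amino group and one hydrogen, the two amino groups drawn cis across the double bond. The step leads to `C[N:5](N)[C@@H:6](N)[C@@H:2](N)[CH2:8]C`. The class of this step gathers steps that start from two molecules, drawn from a public data set and recomputed alike, in each of which, as here, a carbon-carbon bond forms, a carbon-nitrogen bond forms, a carbon-nitrogen bond breaks and a carbon-carbon double bond becomes a single bond. In the steps of one class the same bonds change and the same ones share an atom; the members have at most 10 non-hydrogen atoms. The new carbon-carbon bond C8-C2 joins the methylene carbon of the hydrazine to one alkene carbon, and the new carbon-nitrogen bond N5-C6 joins the hydrazine nitrogen to the other. C8-N5 breaks, and C6-C2 drops to a single bond. At the saddle point the reacting atoms form a ring of four atoms. In the product the ethyl group stands on C2, which also bears its amino group and a hydrogen, while C6 bears N5, its amino group and a hydrogen; both carbons are drawn as stereocentres, and N5 now bears C6, the methyl group and the amino group. On geometries from B3LYP-D3(BJ)/def2-SVP throughout: electronic energies in the gas phase, with barriers from the separated molecules. Between B3LYP-D3(BJ)/def2-SVP and ωB97M-V/def2-TZVP this step's barrier moves by +6.7 kcal/mol: from 70.8 kcal/mol to 77.5 kcal/mol. Of its class 217 steps are computed alike: for them that move has a median of +3.7 kcal/mol, and eight of ten lie between +2.1 kcal/mol and +5.5 kcal/mol: this step lies over the upper end of that span. What carries over to a next step computed alike is the barrier at B3LYP-D3(BJ)/def2-SVP plus the class's median, with an allowance of 1.8 kcal/mol, as an estimate of the barrier at ωB97M-V/def2-TZVP: in the class itself that held for eight of ten or more of the steps. 6.7 kcal/mol is this step's miss with nothing added, 3.0 kcal/mol its miss with the median added (70.8 kcal/mol gives 74.5 kcal/mol, against 77.5 kcal/mol at ωB97M-V/def2-TZVP); the second is outside the allowance. This step belongs to the 217 steps counted.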